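`C=[C:6]1N[NH:9][CH2:8][O:1]1`

Bonds to make and break, by label: N9-C6, C6-O1 and C8-N9, all read off `C=[C:6]1N[NH:9][CH2:8][O:1]1>>[O:1]=[CH2:8].C=[C:6]1N[NH:9]1`. This step is classed by the bonds that change in it: a carbon-nitrogen bond forms, a carbon-nitrogen bond breaks, a carbon-oxygen bond breaks and a carbon-oxygen single bond becomes a double bond; the other members are steps that start from one molecule, taken from two public data sets and computed anew, that share this pattern. Membership goes by the changing bonds and by which of them share an atom, not by what else the molecule bears; the largest member has 10 non-hydrogen atoms. Start with the reactant, and keep the atoms straight: it is a five-membered ring of C6, an unlabelled nitrogen, N9, C8 and O1, closing back on C6. C6 carries no hydrogen; it has a double bond to an unlabelled methylene carbon outside the ring. The unlabelled nitrogen and N9 are bonded to each other, and each bears one hydrogen. C8 bears two hydrogens, O1 none. Now the changes, all in this one step, which splits the one molecule into two. The new bond N9-C6 forms, C6-O1 breaks, C8-N9 breaks, and C8-O1 rises to a double bond. At the saddle point the reacting atoms C6, O1, C8 and N9 form a ring of four atoms. One product is formaldehyde, with O1 now a terminal oxygen on C8. The other holds a new three-membered ring of C6, N9 and the unlabelled nitrogen, where C6 is now bound to both nitrogens. Counted from the minimum at the reactant end of the path: electronic energies, gas phase, geometries from B3LYP-D3(BJ)/def2-SVP throughout. At M06-2X/def2-TZVP this step's barrier is 77.4 kcal/mol, at ωB97M-V/def2-TZVP 76.9 kcal/mol: a move by -0.5 kcal/mol. Over 128 steps of the class, computed alike, that change has a median of -2.5 kcal/mol; its middle eight tenths run from -3.8 kcal/mol to -1.5 kcal/mol: this step lies over the upper end of that span. In eight of ten or more of these steps the class's median, added to the barrier at M06-2X/def2-TZVP, gave the barrier at ωB97M-V/def2-TZVP to within 1.3 kcal/mol: on a next step of the class computed alike allow for that much. With nothing added this step's barriers at M06-2X/def2-TZVP and at ωB97M-V/def2-TZVP lie 0.5 kcal/mol apart; once the median is added the distance is 2.0 kcal/mol (the sum: 74.9 kcal/mol): outside the allowance; on this step the median added makes the miss larger, not smaller. This step belongs to the 128 steps counted.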